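What can be read off the drawing before any energy is asked for? The nitro member is `C/[N:3]=[CH:2]/[C:4]([N+](=O)[O-])=[CH:6]\[O:8][C:1](C)=O`. N3 carries a methyl group and a double bond to C2, C2 is joined to C4, C4 has a double bond to C6, and C6 bears O8, which holds the acetyl carbon C1. The methoxymethyl member, `COC[C:4](/[CH:2]=[N:3]/C)=[CH:6]/[O:8][C:1](C)=O`, has the same chain. The one change sits on C4: a nitro group in one member, a methoxymethyl group in the other. Is C4 a reacting atom? The step as drawn is `C/[N:3]=[CH:2]/[C:4]([N+](=O)[O-])=[CH:6]\[O:8][C:1](C)=O>>C[N:3](/[CH:2]=[C:4](/[N+](=O)[O-])[CH:6]=[O:8])[C:1](C)=O`. N3-C1 forms and O8-C1 breaks. C4 stands in neither of these bonds, two bonds away from N3 and two bonds away from O8.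

What might a group in that position do? The forecaster reasoned that a group on C4 would act on both ends of the path. It thought the nitro group would weaken N3 as a nucleophile but would spread the negative charge developing on O8 into its own oxygens. It judged that this second effect should outweigh the first, and it thought the methoxymethyl group would offer little to either end. The nitro member was expected to have the lower barrier, by a moderate margin.

Before any verdict, which energy is meant? What follows is electronic energy at ωB97M-V/def2-TZVP on geometries from B3LYP-D3(BJ)/def2-SVP in the gas phase wherever nothing else is named, with each barrier counted from the reactant at its lowest located minimum. Which member has the lower barrier? The blind forecast that the nitro member would have the lower barrier holds: the barrier in electronic energy above the reactant at its lowest located minimum at ωB97M-V/def2-TZVP//B3LYP-D3(BJ)/def2-SVP in the gas phase for the nitro member, 7.9 kcal/mol, is lower than that for the methoxymethyl member, 14.0 kcal/mol. As to the size of the margin, the blind forecast of 3.0 kcal/mol for the gap by which the nitro member would lie below the other, both barriers taken in electronic energy above the reactant at its lowest located minimum at ωB97M-V/def2-TZVP//B3LYP-D3(BJ)/def2-SVP in the gas phase, came out 3.1 kcal/mol too small. Stated from one member to the other, the barrier in electronic energy above the reactant at its lowest located minimum at ωB97M-V/def2-TZVP//B3LYP-D3(BJ)/def2-SVP in the gas phase of the methoxymethyl member lies 6.1 kcal/mol above that of the nitro member.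

What has to be known next is what each transition state looks like. By bond order is meant the Wiberg bond order in the IAO basis, by charge the IAO charge, at B3LYP-D3(BJ)/def2-SVP. How far have N3-C1 and O8-C1 come at that point, and what sits on the reacting atoms? Here the two members are about the same in the mean share of their change in bond order that the two forming and breaking bonds have made, the charge on N3, the charge on O8 and the charge on C1, all at the transition state. And the position on the path? The transition state is early in both members. How evenly do the bonds change in each member? The synchronicity at the transition state of the nitro member, 0.93, is larger than that at the transition state of the methoxymethyl member, 0.85. Where does each step end? The reaction energy in electronic energy between the separate, relaxed molecules of the two sides at ωB97M-V/def2-TZVP//B3LYP-D3(BJ)/def2-SVP in the gas phase for the methoxymethyl member, -6.4 kcal/mol, is higher than that for the nitro member, -11.0 kcal/mol. One last question remains: what do the barriers come to at the level of the geometries? The barrier in electronic energy above the reactant at its lowest located minimum at B3LYP-D3(BJ)/def2-SVP in the gas phase for the nitro member, 5.0 kcal/mol, is lower than that for the methoxymethyl member, 12.3 kcal/mol.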